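Notes to self on this azide and this alkyne: `Fc1ccc([N:3]=[N+:2]=[N-:4])cc1.CC[C:6]#[CH:5]>>CC[c:6]1[n:3](-c2ccc(F)cc2)[n:2][n:4][cH:5]1`. On the azide, N3 carries the fluorophenyl ring, with the fluorine para to the azide group. N3 is joined to the central N2, which bears the formal plus charge, and N4 is the end nitrogen, with the formal minus charge and no substituent. On the other partner, C6 carries the ethyl group and C5 carries the hydrogen, so the triple bond stands at the end of the chain.

The step drawn here, read from left to right, is a 1,3-dipolar cycloaddition of an azide to an alkyne.

In the product as drawn, N3-C6 and N4-C5 are the two new bonds, and they close a ring of five atoms: N3, N2, N4, C5, C6. The nitrogen with the aryl ring now stands next to the carbon with the ethyl group, and C5 still has its hydrogen. C6-C5 is drawn triple in the reactant and stands in the ring in the product.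

The drawing tells me what connects to what, and nothing about energy. How high is the saddle point between the two sides? How far apart are the two sides? How much of each answer depends on the level of theory, for these structures?

The saddle point and the minima on both sides were optimised at B3LYP-D3(BJ)/def2-SVP, and each other level here is a single point on those geometries. At the saddle point the reacting atoms form a ring of five atoms. Convention for everything below: unless something else is named, barriers are counted from the separated molecules and given in electronic energy, in the gas phase, at B3LYP-D3(BJ)/def2-SVP.

Barriers, then. The optimisation level itself yields a 13.7 kcal/mol barrier in electronic energy above the separated molecules at B3LYP-D3(BJ)/def2-SVP in the gas phase. The first single point comes out with a 17.9 kcal/mol barrier in electronic energy above the separated molecules at B3LYP/6-31G(d)//B3LYP-D3(BJ)/def2-SVP in the gas phase. The second single point has a 16.4 kcal/mol barrier in electronic energy above the separated molecules at PBE0-D3(BJ)/def2-TZVP//B3LYP-D3(BJ)/def2-SVP in the gas phase. The last single point carries a 21.3 kcal/mol barrier in electronic energy above the separated molecules at ωB97X-D/def2-TZVP//B3LYP-D3(BJ)/def2-SVP in the gas phase.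

Now the two ends of the drawn equation, reactants on one side and product on the other. The calculation starts here with a reaction energy of -70.2 kcal/mol in electronic energy between the separate, relaxed molecules of the two sides at B3LYP-D3(BJ)/def2-SVP in the gas phase. Next in the same order comes a reaction energy of -65.6 kcal/mol in electronic energy between the separate, relaxed molecules of the two sides at B3LYP/6-31G(d)//B3LYP-D3(BJ)/def2-SVP in the gas phase. Then there is a reaction energy of -73.5 kcal/mol in electronic energy between the separate, relaxed molecules of the two sides at PBE0-D3(BJ)/def2-TZVP//B3LYP-D3(BJ)/def2-SVP in the gas phase. The list closes with a reaction energy of -70.1 kcal/mol in electronic energy between the separate, relaxed molecules of the two sides at ωB97X-D/def2-TZVP//B3LYP-D3(BJ)/def2-SVP in the gas phase.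

Last job for these notes: the shifts in the barrier against the level that produced the structures, taken in the same order as before. For the first single point, in electronic energy in the gas phase, the change from B3LYP-D3(BJ)/def2-SVP to B3LYP/6-31G(d)//B3LYP-D3(BJ)/def2-SVP raises the barrier, counted from the separated molecules, by 4.2 kcal/mol. For the second, in electronic energy in the gas phase, the change from B3LYP-D3(BJ)/def2-SVP to PBE0-D3(BJ)/def2-TZVP//B3LYP-D3(BJ)/def2-SVP raises the barrier, counted from the separated molecules, by 2.7 kcal/mol. For the third, in electronic energy in the gas phase, the change from B3LYP-D3(BJ)/def2-SVP to ωB97X-D/def2-TZVP//B3LYP-D3(BJ)/def2-SVP raises the barrier, counted from the separated molecules, by 7.6 kcal/mol.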